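What happens to the atoms when `FC(F)[C:4]#[N+:2][S-:8].C[C:3](C)=[CH:5]C=O>>C[C:3]1(C)[S:8][N:2]=[C:4](C(F)F)[C@H:5]1C=O` runs, and how high is the barrier for it?

Good question, and the bonds are the place to begin. Two new bonds have to be made, C4-C5 and S8-C3, and nothing has to break outright. Two further bonds change their order. C4-N2 is drawn triple in the reactant and double in the product, and C5-C3 drops to a single bond.

Now take the partners one at a time. In `FC(F)[C:4]#[N+:2][S-:8]` a chain of three atoms runs C4, N2, S8. C4 carries the difluoromethyl group, N2 bears a formal plus charge, and S8 bears a formal minus charge and has N2 as its one neighbour. In `C[C:3](C)=[CH:5]C=O` the carbon-carbon double bond runs between C3 and C5. C3 carries two methyl groups, and C5 carries one hydrogen and the aldehyde group.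

The two ends of the chain, C4 and S8, are the atoms that take on new neighbours, and the two carbons of the double bond are the atoms they reach. The pairing as drawn is C4 with C5 and S8 with C3, so the carbon with the aldehyde group ends up beside the carbon with the difluoromethyl group, and the sulfur ends up on the carbon with the two methyl groups.

Go round the ring in `C[C:3]1(C)[S:8][N:2]=[C:4](C(F)F)[C@H:5]1C=O`: C3, S8, N2, C4, C5 and back to C3, five atoms in all. S8 stays on N2, and in this product neither of them bears a formal charge. The aldehyde group and the difluoromethyl group stay outside the ring, on C5 and C4, and C3 keeps both methyl groups. C5 is a stereocentre as drawn and still has its hydrogen. All of these changes belong to the same step.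

How high is the pass that this step has to cross?

No structure was relaxed in a solvent: each number there rests on single points at the gas-phase geometries and is set against the gas phase; energies are electronic, at B3LYP-D3(BJ)/def2-SVP, the barrier counted from the complex of the two partners; 0.5 kcal/mol or less counts as about the same.

The calculation gives this step a barrier of 13.6 kcal/mol in the gas phase.

Acetonitrile lowers the barrier by 0.5 kcal/mol in the conductor-like model and lowers it by 0.3 kcal/mol in SMD: both count as about the same as in the gas phase.

Toluene lowers the barrier by 0.3 kcal/mol in the conductor-like model and raises it by 0.3 kcal/mol in SMD: both count as about the same as in the gas phase.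

Acetonitrile and toluene leave the barrier about where the other does, 0.2 kcal/mol apart, both in the conductor-like model.

The charges are IAO charges.

The labelled atoms are C3, C4, C5, N2 and S8 as drawn: C4-C5 and S8-C3 form at them, C4-N2 goes from triple to double, and C5-C3 drops to a single bond.

At the transition state the labelled atoms bear about as much charge, signs aside, as at the reactant end of the path.

Of every 100 steps computed alike whose labelled atoms bear about as much charge, signs aside, at the transition state, acetonitrile in the conductor-like model lowers the barrier in 51, leaves it about the same in 33 and raises it in 16: this step is one of the 33 with about the same barrier; in SMD acetonitrile leaves this step's barrier about the same.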